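I start with the drawing: `C=CC/[N+:8]([O-:7])=[CH:6]/c1ccccc1.[CH:5]#[CH:9]>>C=CC[N:8]1[O:7][CH:9]=[CH:5][C@@H:6]1c1ccccc1`. C6 carries a phenyl group and one hydrogen. N8 carries an allyl group and the positive charge, and O7 holds the negative charge. C5 and C9 are the two ends of acetylene, with one hydrogen on each. As drawn, from left to right, this step is a 1,3-dipolar cycloaddition of a nitrone to an alkyne. Two bonds must form, C6-C5 and O7-C9. C6-N8 drops to a single bond, and C5-C9 drops to a double bond. The product ring runs through N8, O7, C9, C5 and C6, so it has five atoms.

What would a forecaster make of this from the structures alone? The forecaster reasoned that the phenyl group would extend the conjugation of the dipole and stabilise its ground state, which should raise the barrier. Acetylene should be a poor partner, since it has no activating group and its linear geometry would have to bend. The forecaster judged the allyl group a spectator. It expected a barrier above those of activated partners. For the overall change, the forecaster reasoned that two pi bonds would be traded for two sigma bonds. That trade should make the reaction energy negative. The lost conjugation with the phenyl ring and the weak nitrogen-oxygen single bond should offset part of it.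

Now I need a height, so I fix my terms. Energies are given in electronic energy at ωB97M-V/def2-TZVP//B3LYP-D3(BJ)/def2-SVP in the gas phase and a barrier is counted from the separated molecules, unless something else is named. The calculation finds a 15.4 kcal/mol barrier at ωB97M-V/def2-TZVP//B3LYP-D3(BJ)/def2-SVP in the gas phase, in electronic energy, above the separated molecules. The blind forecast of 24.0 kcal/mol for the barrier in electronic energy above the separated molecules at ωB97M-V/def2-TZVP//B3LYP-D3(BJ)/def2-SVP in the gas phase proved 8.6 kcal/mol too high.

That is one number for one saddle point, and I move on to the level of theory. One set of structures, the saddle point and the minima on both sides as optimised at B3LYP-D3(BJ)/def2-SVP, gives a barrier in electronic energy above the separated molecules in the gas phase of 11.6 kcal/mol at B3LYP-D3(BJ)/def2-SVP, 12.4 kcal/mol at M06-2X/6-31G(d), 17.7 kcal/mol at ωB97X-D/def2-TZVP and 15.4 kcal/mol at ωB97M-V/def2-TZVP. I measure each shift from the level of the geometry. From B3LYP-D3(BJ)/def2-SVP to M06-2X/6-31G(d)//B3LYP-D3(BJ)/def2-SVP the barrier, counted from the separated molecules, moves by 0.8 kcal/mol: the two values count as about the same; both barriers are in electronic energy in the gas phase. The second comparison is this one: from B3LYP-D3(BJ)/def2-SVP to ωB97X-D/def2-TZVP//B3LYP-D3(BJ)/def2-SVP the barrier, counted from the separated molecules, rises by 6.1 kcal/mol; both barriers are in electronic energy in the gas phase.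

Next I change the medium and keep the level. I take one solvent with both continuum models. At B3LYP-D3(BJ)/def2-SVP, in electronic energy, a conductor-like polarizable continuum model of acetonitrile in place of the gas phase raises the barrier, counted from the separated molecules, by 3.7 kcal/mol. The second model stays with that solvent: at B3LYP-D3(BJ)/def2-SVP, in electronic energy, the SMD (solvation model based on density) continuum model of acetonitrile in place of the gas phase raises the barrier, counted from the separated molecules, by 2.9 kcal/mol. I repeat the pair for the other solvent. At B3LYP-D3(BJ)/def2-SVP, in electronic energy, a conductor-like polarizable continuum model of toluene in place of the gas phase raises the barrier, counted from the separated molecules, by 2.0 kcal/mol. Its second model comes next: at B3LYP-D3(BJ)/def2-SVP, in electronic energy, the SMD (solvation model based on density) continuum model of toluene in place of the gas phase raises the barrier, counted from the separated molecules, by 1.5 kcal/mol.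

Now I follow the step to where it leads. The step shows a -38.0 kcal/mol reaction energy at B3LYP-D3(BJ)/def2-SVP in the gas phase, in electronic energy, between the minima at the two ends of the path. I note a -42.2 kcal/mol reaction energy at ωB97M-V/def2-TZVP//B3LYP-D3(BJ)/def2-SVP in the gas phase, in electronic energy, between the minima at the two ends of the path. The calculation adds a -47.2 kcal/mol reaction energy at ωB97M-V/def2-TZVP//B3LYP-D3(BJ)/def2-SVP in the gas phase, in electronic energy, between the separate, relaxed molecules of the two sides. The blind forecast of -40.0 kcal/mol for the reaction energy in electronic energy between the separate, relaxed molecules of the two sides at ωB97M-V/def2-TZVP//B3LYP-D3(BJ)/def2-SVP in the gas phase proved 7.2 kcal/mol too high.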